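Which bonds change in `[CH:9]#[N+:8][O-:7].C[C:3](c1ncco1)=[O:2]>>C[C@:3]1(c2ncco2)[O:7][N:8]=[CH:9][O:2]1`, how far is the barrier of this step corrected, and what margin is to be kept on a further step of its class?

The ring of atoms in which the bonds change has five members at the saddle point: C9, N8, O7, C3 and O2.

The step drawn here, read from left to right, is a 1,3-dipolar cycloaddition of a nitrile oxide to a carbonyl group.

The nitrile oxide `[CH:9]#[N+:8][O-:7]` is an open chain: C9 bears one hydrogen and a triple bond to N8, N8 carries the formal positive charge, and O7 carries the formal negative charge. The ketone `C[C:3](=[O:2])c1ncco1` has its double bond between C3 and O2, and C3 bears a methyl group and an oxazole ring, joined through the ring carbon that lies between the ring nitrogen and the ring oxygen.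

C9 of the nitrile oxide bonds to the carbonyl oxygen, so C9-O2 forms, and O7 bonds to the carbonyl carbon, so O7-C3 forms. C9-N8 drops to a double bond and O2-C3 drops to a single bond. In the new ring of `C[C@@:3]1(c2ncco2)[O:2][CH:9]=[N:8][O:7]1`, C3 is a stereocentre bearing two ring oxygens, and C9 bears its hydrogen, O2 and the double bond to N8.

In this class two molecules meet at the saddle point; its barriers here are measured from the separated molecules, at B3LYP-D3(BJ)/def2-SVP, gas phase, on that level's own geometries and harmonic frequencies.

At absolute zero the vibrations still hold energy, the zero-point energy; its change up to the saddle point corrects the electronic barrier.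

In electronic energy the barrier is 12.6 kcal/mol, with zero-point energy 13.9 kcal/mol: this step's correction comes to +1.3 kcal/mol.

Among 69 steps of this class the correction runs from +0.7 kcal/mol to +1.7 kcal/mol in four cases of five, with +1.0 kcal/mol as its median; the step told here lies inside that range.

Adding 1.0 kcal/mol to the electronic barrier of each of these steps gave the one with zero-point energy to within 0.7 kcal/mol in at least four cases in five: the margin to keep.

12.6 kcal/mol plus 1.0 kcal/mol makes 13.6 kcal/mol; computed: 13.9 kcal/mol; the gap, 0.3 kcal/mol, lies inside the margin.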